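Let's begin with the groups you can read straight off the drawing of the reaction: `COC(OC)[C:4](=[O:6])[N-:5][N+:9]#[C:3]c1ccccc1>>COC(OC)[c:4]1[o:6][c:3](-c2ccccc2)[n:9][n:5]1`. The step drawn here, read from left to right, is a ring closure of an N-acyl nitrile imine to a 1,3,4-oxadiazole. What sits at the reacting atoms? C3 carries a phenyl ring and is joined by a triple bond to N9, which bears a formal positive charge. N9 is bonded to N5, and N5 bears a formal negative charge. C4 is a carbonyl carbon: it is double-bonded to O6, single-bonded to N5, and its third partner is a carbon bearing two methoxy groups and one hydrogen. What is the molecule on the left, then? It is the nitrile imine, with its acyl group on N5 and the phenyl ring at its carbon end. And on the right? You have a five-membered ring of C4, O6, C3, N9 and N5, with the phenyl ring on C3 and the dimethoxymethyl group on C4. This ring carries neither of the two formal charges. Which bond is new? C3-O6 forms, and it closes the ring. Which bonds are gone? None of the drawn bonds breaks; what you see elsewhere are changes of bond order. C4-O6 drops to a single bond, and N5-C4 rises to a double bond. The triple bond C3-N9 is drawn as a double bond on the product side.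

The geometries come from B3LYP-D3(BJ)/def2-SVP and stay the same at both levels; the comparison is of electronic energies in the gas phase; each reaction energy is taken between the reactant and the product, each at its lowest located minimum. This step's reaction energy reads -30.8 kcal/mol at B3LYP/def2-SVP and -32.0 kcal/mol at B3LYP-D3(BJ)/def2-SVP; that is a shift of -1.2 kcal/mol. Within the class, over 134 counted steps, the shift has its median at -0.9 kcal/mol; -1.0 kcal/mol to -0.5 kcal/mol holds eight of ten; among those counted, this step lies under that span. With a further step of this class in hand, its reaction energy at B3LYP/def2-SVP less 0.9 kcal/mol stands for the one at B3LYP-D3(BJ)/def2-SVP, give or take 0.4 kcal/mol, as far as that span reaches from the median; the margin is on the shift between the two levels alone, not on how accurate either level is. For this step the rule yields -30.8 kcal/mol less 0.9 kcal/mol, that is -31.7 kcal/mol; the value computed at B3LYP-D3(BJ)/def2-SVP is -32.0 kcal/mol; the two values lie 0.3 kcal/mol apart, inside the margin; a step beyond the span's end nearer the median can still lie inside the margin, which is the span's longer side. This step's reaction energy is better taken from ωB97M-V/def2-TZVP, which on the same geometries gives -41.3 kcal/mol.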